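`C[c:3]1[n:6][cH:1][cH:8][n:9][n:10]1.C[C:5](C1CC1)=[CH2:11]`

How much does the barrier of this cycloaddition change when the cyclopropyl group on the alkene carbon C5 is swapped for a methyl group, and what happens at the transition state?

Let us begin with the structures as drawn. Both reactions use the same ring partner, `C[c:3]1[n:6][cH:1][cH:8][n:9][n:10]1`, in which C3 carries a methyl group and C1 and C8 each carry a hydrogen. C3 and C8 stand opposite each other in the ring. The alkene is `[CH2:11]=[C:5](C)C1CC1` in the cyclopropyl member and `[CH2:11]=[C:5](C)C` in the methyl member. In both alkenes C11 is a methylene end and C5 carries one methyl group. The second group on C5 is the one that varies, and it sits directly on an atom that gains a bond: C8-C5 forms, and C3-C11 forms as well.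

From the structures alone, the forecaster reasoned that a cyclopropyl group would donate to the double bond better than a methyl group. That should raise the filled orbital of the alkene, and it should narrow the gap to the empty orbital of the ring partner. The forecaster judged that the extra size of the cyclopropyl group would not overturn this electronic advantage. The forecaster concluded that the cyclopropyl member would have the lower barrier, and it guessed a figure for the gap.

Barriers are counted from the separated molecules; unless something else is named they are given in electronic energy, in the gas phase, at ωB97M-V/def2-TZVP//B3LYP-D3(BJ)/def2-SVP. The blind forecast that the cyclopropyl member would have the lower barrier holds: the barrier in electronic energy above the separated molecules at ωB97M-V/def2-TZVP//B3LYP-D3(BJ)/def2-SVP in the gas phase for the methyl member, 20.9 kcal/mol, is higher than that for the cyclopropyl member, 19.5 kcal/mol. On the gap itself, the blind forecast of 1.5 kcal/mol for the gap by which the cyclopropyl member would lie below the other, both barriers taken in electronic energy above the separated molecules at ωB97M-V/def2-TZVP//B3LYP-D3(BJ)/def2-SVP in the gas phase, came out 0.1 kcal/mol too large, which counts as a hit. In the calculation, the barrier in electronic energy above the separated molecules at ωB97M-V/def2-TZVP//B3LYP-D3(BJ)/def2-SVP in the gas phase of the cyclopropyl member lies 1.4 kcal/mol below that of the methyl member.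

Now look inside the two transition states. Take C8-C5 at the atom with the varied group, then C3-C11 at the methylene end. By bond order is meant the Wiberg bond order in the IAO basis, at B3LYP-D3(BJ)/def2-SVP. For these two bonds and their balance, the two members are about the same in the mean share of their change in bond order that the two forming bonds have made, the share of its change in bond order that C3-C11 has made, the share of its change in bond order that C8-C5 has made and the synchronicity, all at the transition state. As for the place of the saddle point along the path, the transition state is central in both members.

The step ends in the bridged products `C[C@:3]12[CH2:11][C@:5](C)(C3CC3)[C@H:8]([CH:1]=[N:6]1)[N:9]=[N:10]2` and `C[C:5]1(C)[CH2:11][C@@:3]2(C)[N:6]=[CH:1][C@@H:8]1[N:9]=[N:10]2`, with N10-N9 and N6-C1 drawn as double bonds and C5-C11 now a single bond. Now the energy of that end point: the reaction energy in electronic energy between the separate, relaxed molecules of the two sides at ωB97M-V/def2-TZVP//B3LYP-D3(BJ)/def2-SVP in the gas phase for the methyl member, -17.1 kcal/mol, and that for the cyclopropyl member, -17.5 kcal/mol, are about the same.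

And what do the barriers look like at the level used for the geometries? The barrier in electronic energy above the separated molecules at B3LYP-D3(BJ)/def2-SVP in the gas phase for the methyl member, 17.6 kcal/mol, is higher than that for the cyclopropyl member, 16.1 kcal/mol.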